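On the left of `Brc1ccc(-[c:7]2[n:6][n:5][n:4](-c3ccccc3)[n:1]2)cc1>>Brc1ccc([C:7]#[N+:1][N-:4]c2ccccc2)cc1.[N:6]#[N:5]`, C7 carries a phenyl ring with bromine para to the link to C7, and N4 carries a plain phenyl ring. N1, N5 and N6 carry no substituent. The step drawn here, read from left to right, is a loss of dinitrogen from a 2-substituted tetrazole to a nitrile imine.

What does the tetrazole look like? Its core is a five-membered ring of one carbon and four nitrogens. C7 is bonded to N1 and N6, N6 to N5, N5 to N4, and N4 to N1. No atom of the ring bears a formal charge as drawn.

Which bonds have to break? Two: C7-N6 and N4-N5. The two atoms cut out in this way, N5 and N6, make up `[N:6]#[N:5]`, where N5-N6 is a triple bond.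

What becomes of the other three ring atoms? They form the chain C7, N1, N4 of `Brc1ccc([C:7]#[N+:1][N-:4]c2ccccc2)cc1`. C7-N1 is a triple bond in this chain, and N1 is bonded on its other side to N4. N1 bears a formal positive charge and N4 a formal negative one, and the two cancel, leaving the molecule neutral. C7 and N4 each have two neighbours here, N1 and one ring carbon.

The zero of every barrier is the reactant at its lowest located minimum; all barriers rest on electronic energies from B3LYP-D3(BJ)/def2-SVP; nothing was optimised in a solvent model: the gas-phase geometries are kept, and the energy in such a model is computed on them as they are. This step's barrier stands at 40.4 kcal/mol in a conductor-like polarizable continuum model of acetonitrile and at 41.3 kcal/mol in the SMD (solvation model based on density) continuum model of acetonitrile; the shift with the change of model is +0.9 kcal/mol. Among the steps counted for the class, 274 in all, the shifts centre on a median of +1.1 kcal/mol, with eight of ten inside +0.7 kcal/mol to +1.3 kcal/mol; this step belongs to those counted and lies within that span. As for a further step of this class, its barrier in the conductor-like model of acetonitrile plus 1.1 kcal/mol stands for the one in the SMD model of acetonitrile, plus or minus 0.4 kcal/mol (so far does the span reach from its median); what the margin covers is the shift's spread among the counted steps, not a model's error. For the step at hand, 40.4 kcal/mol plus 1.1 kcal/mol gives 41.5 kcal/mol, and the calculation in the SMD model of acetonitrile has 41.3 kcal/mol, a distance of 0.2 kcal/mol, inside the margin; with nothing added the gap would be 0.9 kcal/mol.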